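`CC[C@:1]12[CH:5]=[CH:4][C@H:11]([CH2:8][CH2:9]1)[C:3](C#N)=[C:2]2C#N`

The drawn step carries an ethyl group on C1 and a hydrogen on C11, with a cyano group on each of their neighbours, C2 and C3: `CC[C@:1]12[CH:5]=[CH:4][C@H:11]([CH2:8][CH2:9]1)[C:3](C#N)=[C:2]2C#N>>CC[c:1]1[cH:5][cH:4][cH:11][c:3](C#N)[c:2]1C#N.[CH2:8]=[CH2:9]`. As drawn, from left to right, this step is a retro-Diels-Alder loss of an alkene from a bicyclooctadiene to an arene.

What is the molecule on the left? The reactant `CC[C@:1]12[CH:5]=[CH:4][C@H:11]([CH2:8][CH2:9]1)[C:3](C#N)=[C:2]2C#N` is a bicycle with C1 and C11 as its bridgeheads. Three bridges of two carbons each join them: C5 and C4, each with one hydrogen and double-bonded to one another; C2 and C3, the cyano-bearing pair, also double-bonded; and C9 and C8, two methylene groups joined by a single bond.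

What stands on the right? There are two separate molecules. One is `CC[c:1]1[cH:5][cH:4][cH:11][c:3](C#N)[c:2]1C#N`, a benzene ring with an ethyl group and two cyano groups on three adjacent carbons; its six ring atoms are C1, C2, C3, C11, C4 and C5. The other is ethene, `C=C`.

Which bonds are gone, and which are new? C1-C9 breaks and C11-C8 breaks, and no bond joins two atoms that were unbonded on the left. C8-C9 rises to a double bond. In the ring, C1-C5, C1-C2, C4-C11 and C11-C3 gain double-bond character, while C5-C4 and C3-C2, drawn double on the left, become ring bonds of the arene.

All energies are electronic energies in the gas phase; both levels are run on one set of geometries, from B3LYP-D3(BJ)/def2-SVP; a reaction energy is the difference between the separate, relaxed molecules of the two sides. For this step the calculation gives a reaction energy of 0.6 kcal/mol at B3LYP-D3(BJ)/def2-SVP and of 4.0 kcal/mol at ωB97M-V/def2-TZVP: a shift of +3.4 kcal/mol. Within the class, over 149 counted steps, the median shift is +3.6 kcal/mol and eight of ten fall between +2.4 kcal/mol and +5.3 kcal/mol; this step is among those counted and lies inside that span. On a further step of the class, the estimate of the reaction energy at ωB97M-V/def2-TZVP is the value at B3LYP-D3(BJ)/def2-SVP plus 3.6 kcal/mol; the margin is 1.7 kcal/mol, that span's farthest reach from its median; the margin is on the shift between the two levels alone, not on how accurate either level is. On this step: 0.6 kcal/mol plus 3.6 kcal/mol gives 4.2 kcal/mol; the calculation at ωB97M-V/def2-TZVP has 4.0 kcal/mol, 0.2 kcal/mol away, inside the margin.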